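The bonds to be made in `O=[C:5]=[CH2:8].C1C[CH:4]=[CH:1]O1>>O=[C:5]1[CH2:8][C@H:1]2OCC[C@@H:4]12` are C8-C1 and C5-C4. C8-C5 and C4-C1 each drop to a single bond. The step drawn here, read from left to right, is a [2+2] cycloaddition of a ketene with an alkene to a cyclobutanone. In the ketene, C5 is the central carbon, double-bonded to the oxygen on one side and to C8 on the other, and C8 is a methylene end with two hydrogens. The alkene is a five-membered ring with one oxygen in it: C1 carries that ring oxygen and one hydrogen, and C4 carries a ring methylene group and one hydrogen. The four-membered ring of the product holds C5, C8, C1 and C4, and its edge C4-C1 is shared with the five-membered ring. C5 is a ring carbonyl carbon there, and C1 and C4 are drawn as stereocentres. Every barrier here is an electronic energy at B3LYP-D3(BJ)/def2-SVP; a barrier is counted from the separated molecules; no structure was relaxed in a solvent model: each such model acts on the gas-phase geometries as they are. This step has a barrier of 9.9 kcal/mol in the gas phase and one of 7.4 kcal/mol in a conductor-like polarizable continuum model of toluene: a change of -2.5 kcal/mol. In the class as counted, 79 steps, the median of the shifts is -1.7 kcal/mol, and -3.1 kcal/mol to -0.9 kcal/mol is the span of eight in ten; this step, itself counted, lies within that span. For a further step that belongs to this class, the estimate of the barrier in the conductor-like model of toluene is the value in the gas phase less 1.7 kcal/mol, in most cases within 1.4 kcal/mol, the span's greatest distance from the median; the margin speaks of the shift alone and leaves open whether the continuum model is right; at 1.4 kcal/mol the margin is over half of the median's 1.7 kcal/mol: the rule says which way the barrier shifts rather than how far. Taking this step as the case, 9.9 kcal/mol less 1.7 kcal/mol is 8.2 kcal/mol; computed in the conductor-like model of toluene, the barrier is 7.4 kcal/mol, a distance of 0.8 kcal/mol, inside the margin; the barrier in the gas phase, left as it is, lies 2.5 kcal/mol from the value computed in the conductor-like model of toluene.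

How often such an estimate holds was counted on some computed cases of the class; for further cases it may hold less often.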